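`C=[C:7]1[O:4][C:5](=O)[C@@:3]1(C)C(OC)OC>>C=[C:7]=[O:4].COC(OC)[C:3](C)=[C:5]=O`

`C=[C:7]1[O:4][C:5](=O)[C@:3]1(C)c1ccccn1>>C=[C:7]=[O:4].C[C:3](c1ccccn1)=[C:5]=O`

One class holds both reactions shown: taken from left to right as drawn, either one is a [2+2] cycloreversion of a 4-alkylidene beta-lactone to two ketenes.

Same in both: the left-hand side is a four-membered ring of C3, C5, O4 and C7, with a carbonyl oxygen on C5, a methylene end double-bonded to C7 and a methyl group on C3. The right-hand side of each reaction is two separate molecules. One of them is identical for both members: the unsubstituted ketene, made of the methylene end, C7 and O4. The other holds C3 with its substituents and C5 with its oxygen, and it is a ketene too. Gone on the right-hand side: C3-C7 and C5-O4 break, and the ring with them. New on the right-hand side: C3-C5 rises to a double bond, and O4-C7 rises to a double bond. The one group changed is the second substituent on C3. In the dimethoxymethyl member it is a carbon bearing two methoxy groups, bonded to C3 through that carbon. In the 2-pyridyl member it is a pyridine ring, bonded to C3 through the ring carbon beside the nitrogen. Either group sits directly on C3, an atom whose bonds change, on both sides of the reaction.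

A difference of 1.0 kcal/mol or less is too close to call; above that, the lower reaction energy is the more negative or less positive one; right-hand side less left-hand side, taken between the separate, relaxed molecules of the two sides: that is either member's reaction energy; the structures of reactants and products were optimised once, at B3LYP-D3(BJ)/def2-SVP, and both levels use them; the four reaction energies are electronic energies, computed for the gas phase. The dimethoxymethyl member's reaction energy at B3LYP-D3(BJ)/def2-SVP amounts to 31.1 kcal/mol, the 2-pyridyl member's to 24.7 kcal/mol; the difference comes to 6.4 kcal/mol, and the lower value belongs to the 2-pyridyl member. At ωB97M-V/def2-TZVP the dimethoxymethyl member shows a reaction energy of 30.4 kcal/mol, the 2-pyridyl member one of 26.1 kcal/mol; the 2-pyridyl member's reaction energy is the lower of the two, by 4.3 kcal/mol. Subtracting the dimethoxymethyl member's reaction energy from the 2-pyridyl member's gives the energy of a formal exchange: the 2-pyridyl member's reaction forwards, the dimethoxymethyl member's backwards. From B3LYP-D3(BJ)/def2-SVP to ωB97M-V/def2-TZVP, -0.7 kcal/mol is the shift of the dimethoxymethyl member's reaction energy and +1.4 kcal/mol that of the 2-pyridyl member's; the difference reads -6.4 kcal/mol at B3LYP-D3(BJ)/def2-SVP and -4.3 kcal/mol at ωB97M-V/def2-TZVP and so changes by 2.1 kcal/mol. In this class, where 40 pairs of 41 reactions are counted, the median sizes are 0.3 kcal/mol for the shift of a reaction energy and 0.3 kcal/mol for the change of a difference; in eight pairs out of ten the change stays at 0.6 kcal/mol or less; 34 pairs can be ranked at B3LYP-D3(BJ)/def2-SVP, and at ωB97M-V/def2-TZVP the ranking is unchanged in 33, reversed in none and lost, as too close, in 1; this pair is one of the pairs counted for the class. For a pair of the class that was not counted, the difference at B3LYP-D3(BJ)/def2-SVP is kept as the estimate at ωB97M-V/def2-TZVP, with 0.6 kcal/mol either way covering eight cases out of ten; the lower member stays the lower in 33 of 34 pairs that can be ranked; in this class one reaction energy alone shifts no more than a difference changes: 0.3 kcal/mol against 0.3 kcal/mol in the median; agreement between the two settings is counted; the accuracy of either level is a separate matter. This pair: a change of 2.1 kcal/mol in the difference, outside the 0.6 kcal/mol that covers eight pairs in ten; and the 2-pyridyl member keeps the lower reaction energy from B3LYP-D3(BJ)/def2-SVP to ωB97M-V/def2-TZVP.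

How often such an estimate holds was counted on some computed cases of the class; for further cases it may hold less often.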